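Question: for the step `[BH3-:3][NH3+:4].c1ccc(/[N:7]=[CH:6]/c2ccco2)cc1>>[BH2:3][NH2:4].c1ccc([NH:7][CH2:6]c2ccco2)cc1`, how high is the barrier, how long are the changing bonds at the transition state, and what does that transition state look like?

At first sight the forecaster pictured the hydrogen H3 on boron and the hydrogen H4 on nitrogen crossing together to the carbon-nitrogen double bond of the imine. It reasoned that a single transition state should suffice because no charged intermediate would be needed.

As drawn, from left to right, this step is a transfer of two hydrogens from an amine borane to an imine.

Partner A is `[BH3-:3][NH3+:4]`, which bears B3, H3, N4 and H4, and partner B is `[CH:6](=[N:7]\c1ccccc1)/c1ccco1`, which bears C6 and N7. As drawn, H3 sits on B3 and H4 on N4, while N7 carries the phenyl ring and C6 the furyl ring. The bonds H4-N7 and H3-C6 form, the bonds H4-N4 and B3-H3 break, and C6-N7 drops to a single bond.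

The forecaster reasoned that the boron-hydrogen bond would be the weaker and more polarizable donor and that hydride motion toward C6 should lead. It argued that N7 would turn basic only once the hydride had substantially crossed, which is mistaken, since an imine nitrogen already has a basic lone pair. On the forecaster's premise, proton transfer from N4 should lag. At the transition state H4-N4 should be stretched only a little, and H4-N7 should still be long. The forecaster expected hydride transfer to be advanced at that point and proton transfer to be behind it. It judged that the heavy atoms would stand midway between the two ends of the path. It concluded that the transition state would be central. For the barrier, the forecaster assumed an electronic cost for the double transfer to a conjugated imine. It reasoned that the entropy lost in bringing two molecules together should come on top of that cost.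

Now the calculation. The saddle point that connects the two sides has a single imaginary frequency of 1257i cm-1. The bond that breaks at N4 comes with H4-N4 measuring 1.04 Å at the reactant end of the path and H4-N4 measuring 1.24 Å at the transition state. The forecast of 1.12 Å for H4-N4 is 0.12 Å shorter than the calculated value. For the bond that forms at N7, the two points to compare are H4-N7 measuring 1.01 Å at the product end of the path and H4-N7 measuring 1.34 Å at the transition state. The forecast of 1.62 Å for H4-N7 is 0.28 Å longer than the calculated value. On the boron side the pair of values is B3-H3 measuring 1.23 Å at the reactant end of the path and B3-H3 measuring 1.36 Å at the transition state. At C6 the pair is H3-C6 measuring 1.51 Å and H3-C6 measuring 1.11 Å at the product end of the path.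

How far have these bonds come? Charges are IAO charges and bond orders are Wiberg bond orders in the IAO basis, at B3LYP-D3(BJ)/def2-SVP. H4-N7 has covered 40% of the way to its product bond order at the transition state, and H3-C6 has covered 38% of the way to its product bond order. H4-N4 has covered 40% of the way to its product bond order, and B3-H3 has covered 42% of the way to its product bond order. The four forming and breaking bonds have made 40% of their change in bond order on average, with a synchronicity of 0.98 at the transition state. The forecast that hydride transfer would be ahead of proton transfer does not hold. On the look of the transition state: the blind forecast that the transition state would be central holds: this is a central transition state. Along the path the bonds change in one stage, and along the path H4-N7 and H3-C6 change together. Between the partners, partner A has given up 0.13 e of charge at the transition state, and partner B has taken up 0.13 e of charge at the transition state.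

That leaves the energy. Energies are given in free energy (low modes after Grimme, 1 M) at ωB97M-V/def2-TZVP//B3LYP-D3(BJ)/def2-SVP in the gas phase, unless something else is named, and a barrier is counted from the separated molecules. For the orbitals of the two partners, the gap from the HOMO of partner B to the LUMO of partner A at B3LYP-D3(BJ)/def2-SVP, 6.1 eV, is larger than the gap from the HOMO of partner A to the LUMO of partner B at B3LYP-D3(BJ)/def2-SVP, 5.6 eV. Reaching the saddle point means bending both molecules, and the electronic distortion energy of partner A at B3LYP-D3(BJ)/def2-SVP in the gas phase, 29.0 kcal/mol, is larger than that of partner B, 9.2 kcal/mol. The 29.0 kcal/mol of electronic energy to distort partner A, the 9.2 kcal/mol of electronic energy to distort partner B and the electronic interaction energy of -32.4 kcal/mol between them add up to the barrier of 5.8 kcal/mol in electronic energy above the separated molecules at B3LYP-D3(BJ)/def2-SVP in the gas phase. The step as a whole comes with a -27.3 kcal/mol reaction energy in free energy (low modes after Grimme, 1 M) between the separate, relaxed molecules of the two sides at ωB97M-V/def2-TZVP//B3LYP-D3(BJ)/def2-SVP in the gas phase. The height of the saddle point, finally, is a barrier in free energy (low modes after Grimme, 1 M) above the separated molecules at ωB97M-V/def2-TZVP//B3LYP-D3(BJ)/def2-SVP in the gas phase that comes to 20.8 kcal/mol. The blind forecast of 27.0 kcal/mol for the barrier in free energy (low modes after Grimme, 1 M) above the separated molecules at ωB97M-V/def2-TZVP//B3LYP-D3(BJ)/def2-SVP in the gas phase lies 6.2 kcal/mol over the calculated value.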